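What did the forecaster have to go on? It saw the drawn structures, the bonds that change, the level, the medium and the question asked: `C/[C:6]([OH:9])=[C:7](N)/[N:3]=[CH:2]/C>>C[C:6](=[O:9])[C:7]1(N)[NH:3][CH:2]1C`. Every number of the calculation stayed hidden from it, and so did the transition state itself.

What does the drawing tell? On the left, C7 carries an amino group and a double bond to C6. C6 carries a methyl group and the hydroxyl group O9-H9. C7 is also bonded to N3, and N3 has a double bond to C2, which carries the other methyl group. On the right, C7, N3 and C2 make a three-membered ring. C7-C2 forms and closes that ring. O9-H9 breaks, and N3-H9 forms. C6-O9 rises to a double bond, while C7-C6 and C2-N3 each drop to a single bond.

Can such a reading say what all this costs? The forecaster reasoned that C7 would attack C2 while H9 moved from O9 to N3. It thought that closing so small a ring would destroy the conjugation of the reactant. The forecaster assumed that H9 would have to bridge an awkward distance between O9 and N3. The forecaster concluded that both costs would go into the barrier. The cost of the ring was expected to develop late in the step. The forecaster argued that the new carbon-carbon bond would have to be substantially made before the proton could settle on N3. A product-like transition state was therefore expected, with the forming carbon-carbon bond already fairly short and H9 leaning toward N3.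

What has to be known to test this? Energies come first, and they need a convention: barriers are counted from the minimum at the reactant end of the path; unless something else is named they are given in electronic energy, in the gas phase, at ωB97M-V/def2-TZVP//B3LYP-D3(BJ)/def2-SVP. How do the two ends of the path compare? The step carries a reaction energy of 2.3 kcal/mol in electronic energy between the minima at the two ends of the path at ωB97M-V/def2-TZVP//B3LYP-D3(BJ)/def2-SVP in the gas phase. How high is the climb between them? Keeping the structures of the saddle point and of the minima on both sides as B3LYP-D3(BJ)/def2-SVP gave them, the barrier in electronic energy above the minimum at the reactant end of the path in the gas phase is 57.5 kcal/mol at B3LYP-D3(BJ)/def2-SVP, 56.1 kcal/mol at M06-2X/def2-TZVP and 54.9 kcal/mol at ωB97M-V/def2-TZVP. The blind forecast of 40.0 kcal/mol for the barrier in electronic energy above the minimum at the reactant end of the path at ωB97M-V/def2-TZVP//B3LYP-D3(BJ)/def2-SVP in the gas phase lies 14.9 kcal/mol under the calculated value.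

Next comes the geometry, starting with the bond that closes the ring. The path ends with C7-C2 measuring 1.52 Å at the product end of the path, and the saddle point on the way has C7-C2 measuring 1.86 Å at the transition state. The forecast of 1.95 Å for C7-C2 is 0.09 Å longer than the calculated value and counts as a hit.

What about the hydrogen? The path ends with N3-H9 measuring 1.02 Å at the product end of the path, and the saddle point has N3-H9 measuring 1.76 Å at the transition state. The forecast of 1.25 Å for N3-H9 is 0.51 Å shorter than the calculated value. On the oxygen side, the path opens with O9-H9 measuring 0.98 Å at the reactant end of the path, and the saddle point has O9-H9 measuring 1.02 Å at the transition state.

What is actually moving at the saddle point? The optimised structure has a single imaginary frequency of 460i cm-1. N3-H9 makes up 69% of the stretching of the three forming and breaking bonds in the imaginary mode, C7-C2 makes up 26% of the stretching of the three forming and breaking bonds in the imaginary mode and O9-H9 makes up 6% of the stretching of the three forming and breaking bonds in the imaginary mode.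

Distances alone leave open how far each bond has come, and for that question bond orders are needed. Here the charges are IAO charges and the bond orders are of Wiberg's kind, in the IAO basis, at B3LYP-D3(BJ)/def2-SVP. The saddle point has a C7-C2 bond order of 0.40 at the transition state, an N3-H9 bond order of 0.16 and an O9-H9 bond order of 0.69. The three bonds that only change order stand at a C7-C6 bond order of 1.40, a C6-O9 bond order of 1.19 and a C2-N3 bond order of 1.31.

Does charge shift on the way up? The calculation assigns N3 with a charge of -0.28 e at the reactant end of the path and N3 with a charge of -0.52 e at the transition state. For the carbon under attack it assigns C2 with a charge of 0.02 e at the reactant end of the path and C2 with a charge of 0.16 e at the transition state.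

And the sequence of events? Along the path the bonds change in one stage, and along the path N3-H9 lags behind C7-C2. Also, along the path O9-H9 and N3-H9 change together.

What remains is the distance covered. C7-C2 has covered 43% of the way to its product bond order at the transition state, N3-H9 has covered 10% of the way to its product bond order and O9-H9 has covered 11% of the way to its product bond order. The three forming and breaking bonds have made 21% of their change in bond order on average. As to the look of the saddle point, the blind forecast that the transition state would be late does not hold: this is an early transition state.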